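The drawing already tells which groups stand at the reacting atoms: `[CH:8]#[N+:7][O-:6].FC(F)(F)[CH:5]=[O:9]>>FC(F)(F)[C@@H:5]1[O:6][N:7]=[CH:8][O:9]1`. On the aldehyde, C5 is the carbonyl carbon; it bears a trifluoromethyl group and one hydrogen, and O9 is doubly bonded to it. On the nitrile oxide, C8 bears one hydrogen and no other group, and it is triply bonded to N7. N7 carries a formal positive charge and is singly bonded to O6, which carries a formal negative charge.

The step drawn here, read from left to right, is a 1,3-dipolar cycloaddition of a nitrile oxide to a carbonyl group.

The chain C8, N7, O6 has two ends, C8 and O6, and the carbonyl group offers its two atoms, C5 and O9, to them. Two bonds form: C8-O9 links the carbon end of the nitrile oxide to the carbonyl oxygen, and O6-C5 links the oxygen end to the carbonyl carbon. N7 sits between those ends and takes no new partner. O9-C5 drops to a single bond. C8-N7 is triple as drawn in the nitrile oxide and double as drawn in the product. N7-O6 is drawn as a single bond on both sides. The trifluoromethyl group and the two hydrogens keep their places on C5 and C8 throughout, and no atom leaves: the product holds every atom of both reactants. New in the product is a five-membered ring running C5, O6, N7, C8, O9 and back to C5, with no formal charge on any atom. C5 now bears O6, O9, the trifluoromethyl group and its hydrogen, four different groups, and is drawn with one configuration; C8 bears its hydrogen, O9 and the double bond to N7.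

Counted from the separated molecules: electronic energies, gas phase, geometries from B3LYP-D3(BJ)/def2-SVP throughout. The barrier of this step: 8.6 kcal/mol at B3LYP-D3(BJ)/def2-SVP; 10.3 kcal/mol at ωB97M-V/def2-TZVP; the move, +1.7 kcal/mol. Over 42 steps of the class, computed alike, that change has a median of +2.0 kcal/mol; its middle eight tenths run from +1.5 kcal/mol to +2.7 kcal/mol: this step lies inside that span. The barrier at B3LYP-D3(BJ)/def2-SVP with the class's median added came within 0.7 kcal/mol of the barrier at ωB97M-V/def2-TZVP in eight of ten or more of these steps: allow for as much on a next step of the class. On this step itself 8.6 kcal/mol with the median added gives 10.6 kcal/mol, 0.3 kcal/mol from the 10.3 kcal/mol at ωB97M-V/def2-TZVP: within that allowance; without the median added the miss is 1.7 kcal/mol; this step is itself among the 42 steps counted.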